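I start with the drawing: `C/[N+:4]([CH2-:2])=[CH:9]/[C:1](C)=O.N#CC[C:3]#[CH:8]>>C[N:4]1[CH2:2][CH:8]=[C:3](CC#N)[C@H:9]1[C:1](C)=O`. C9 carries the acetyl group and is bonded to N4. N4 carries a methyl group and the formal positive charge. C2 is a methylene end on N4 and carries the formal negative charge. In the alkyne, C3 carries the cyanomethyl group and C8 carries only a hydrogen. Now the bonds. C9-C3 forms. C2-C8 forms. C3-C8 is a triple bond in the alkyne and a double bond in the product. N4-C9 drops from a double bond to a single bond. The product has a five-membered ring. The step drawn here, read from left to right, is a 1,3-dipolar cycloaddition of an azomethine ylide to an alkyne.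

Now I take the one saddle point of this step, in which the acetyl carbonyl group is s-cis to the reacting N4-C9 double bond. How high is it? Which kind of energy do I quote for that height? How far does the number move when I change the kind? I fix my convention here: the level is ωB97M-V/def2-TZVP//B3LYP-D3(BJ)/def2-SVP in the gas phase, the energies are given in electronic energy and a barrier is counted from the separated molecules, unless something else is named.

I begin with the bare electronic energy, where the calculation gives a barrier of 2.8 kcal/mol in electronic energy above the separated molecules at ωB97M-V/def2-TZVP//B3LYP-D3(BJ)/def2-SVP in the gas phase.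

I move on to the next term. Zero-point energy is the vibrational energy that a molecule holds even in its vibrational ground state. With that term included, I write down a barrier of 3.9 kcal/mol in electronic energy with zero-point energy above the separated molecules at ωB97M-V/def2-TZVP//B3LYP-D3(BJ)/def2-SVP in the gas phase.

Enthalpy comes next, and for this kind of energy I have a barrier of 3.5 kcal/mol in enthalpy above the separated molecules at ωB97M-V/def2-TZVP//B3LYP-D3(BJ)/def2-SVP in the gas phase.

Now free energy, with harmonic modes, where I get a barrier of 16.7 kcal/mol in free energy (harmonic, 1 atm) above the separated molecules at ωB97M-V/def2-TZVP//B3LYP-D3(BJ)/def2-SVP in the gas phase.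

I change the treatment of the low modes. That step brings me to a barrier of 17.3 kcal/mol in free energy (low modes after Grimme, 1 atm) above the separated molecules at ωB97M-V/def2-TZVP//B3LYP-D3(BJ)/def2-SVP in the gas phase.

The standard state remains. I switch it and note a barrier of 14.8 kcal/mol in free energy (harmonic, 1 M) above the separated molecules at ωB97M-V/def2-TZVP//B3LYP-D3(BJ)/def2-SVP in the gas phase. For the Grimme treatment, I note a barrier of 15.4 kcal/mol in free energy (low modes after Grimme, 1 M) above the separated molecules at ωB97M-V/def2-TZVP//B3LYP-D3(BJ)/def2-SVP in the gas phase.

Where does the step lead? The step has a -62.6 kcal/mol reaction energy in electronic energy between the minima at the two ends of the path at B3LYP-D3(BJ)/def2-SVP in the gas phase. It also has a -66.9 kcal/mol reaction energy in electronic energy between the minima at the two ends of the path at ωB97M-V/def2-TZVP//B3LYP-D3(BJ)/def2-SVP in the gas phase.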